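What do we mean by the barrier of this step, and how high is it?

Look first at the drawing: `C=C[N:6]=[N+:1]=[N-:5].C/[CH:8]=[CH:2]\C1OCCO1>>C=C[N:6]1[N:1]=[N:5][C@H:8](C)[C@@H:2]1C1OCCO1`. The azide has a vinyl group on N6. On the alkene, C8 carries a methyl group and C2 carries a dioxolane ring, and the two groups stand cis across the double bond. N6-C2 and N5-C8 are the two new bonds, and with N1 they close a ring of five atoms. N6-N1 and C2-C8 each drop to a single bond.

The step drawn here, read from left to right, is a 1,3-dipolar cycloaddition of an azide to an alkene.

What would one expect from these structures alone? The forecaster reasoned that the methyl group and the dioxolane ring would offer no strong electronic match to the azide. It thought the vinyl group should have a small net effect on reactivity. It expected an alkene with two substituents to react with more difficulty than a terminal one, and it judged that these groups should push the barrier upward. The forecaster reasoned that swapping two pi bonds for two sigma bonds would pay in energy. It expected a clearly downhill reaction, but it thought the lost stabilisation of the azide and the alkene should keep the gain moderate.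

Now to the height. Unless something else is named, barriers are counted from the separated molecules and given in electronic energy, in the gas phase, at ωB97M-V/def2-TZVP//B3LYP-D3(BJ)/def2-SVP. In the calculation the step has an 18.3 kcal/mol barrier at ωB97M-V/def2-TZVP//B3LYP-D3(BJ)/def2-SVP in the gas phase, in electronic energy, above the separated molecules. The blind forecast of 24.0 kcal/mol for the barrier in electronic energy above the separated molecules at ωB97M-V/def2-TZVP//B3LYP-D3(BJ)/def2-SVP in the gas phase proved 5.7 kcal/mol too high.

That same saddle point carries other numbers, one for each kind of energy. Zero-point energy comes next, and with it we reach a 19.2 kcal/mol barrier at ωB97M-V/def2-TZVP//B3LYP-D3(BJ)/def2-SVP in the gas phase, in electronic energy with zero-point energy, above the separated molecules. At B3LYP-D3(BJ)/def2-SVP in the gas phase, electronic energy with zero-point energy in place of electronic energy moves the barrier, counted from the separated molecules, by 0.9 kcal/mol: the two values count as about the same.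

The enthalpy of activation is the heat content of the saddle point minus that of the separated molecules, which counts the vibrational and thermal energy and the pressure-volume term on top of the electronic energy. For this kind of energy the step shows an 18.7 kcal/mol barrier at ωB97M-V/def2-TZVP//B3LYP-D3(BJ)/def2-SVP in the gas phase, in enthalpy, above the separated molecules. At B3LYP-D3(BJ)/def2-SVP in the gas phase, enthalpy in place of electronic energy moves the barrier, counted from the separated molecules, by 0.4 kcal/mol: the two values count as about the same.

Free energy comes next, and the harmonic treatment gives a 32.0 kcal/mol barrier at ωB97M-V/def2-TZVP//B3LYP-D3(BJ)/def2-SVP in the gas phase, in free energy (harmonic, 1 atm), above the separated molecules. At B3LYP-D3(BJ)/def2-SVP in the gas phase, free energy (harmonic, 1 atm) in place of electronic energy raises the barrier, counted from the separated molecules, by 13.7 kcal/mol. Treating the low modes after Grimme gives a 32.6 kcal/mol barrier at ωB97M-V/def2-TZVP//B3LYP-D3(BJ)/def2-SVP in the gas phase, in free energy (low modes after Grimme, 1 atm), above the separated molecules. The other standard state gives a 30.1 kcal/mol barrier at ωB97M-V/def2-TZVP//B3LYP-D3(BJ)/def2-SVP in the gas phase, in free energy (harmonic, 1 M), above the separated molecules. With the Grimme treatment, that standard state gives a 30.7 kcal/mol barrier at ωB97M-V/def2-TZVP//B3LYP-D3(BJ)/def2-SVP in the gas phase, in free energy (low modes after Grimme, 1 M), above the separated molecules.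

Last, consider where the step leads. The path ends with a reaction energy of -24.1 kcal/mol at B3LYP-D3(BJ)/def2-SVP in the gas phase, in electronic energy, between the minima at the two ends of the path. The calculation also has a reaction energy of -28.0 kcal/mol at ωB97M-V/def2-TZVP//B3LYP-D3(BJ)/def2-SVP in the gas phase, in electronic energy, between the minima at the two ends of the path. Beside these stands a reaction energy of -35.5 kcal/mol at ωB97M-V/def2-TZVP//B3LYP-D3(BJ)/def2-SVP in the gas phase, in electronic energy, between the separate, relaxed molecules of the two sides. The blind forecast of -28.0 kcal/mol for the reaction energy in electronic energy between the separate, relaxed molecules of the two sides at ωB97M-V/def2-TZVP//B3LYP-D3(BJ)/def2-SVP in the gas phase proved 7.5 kcal/mol too high.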